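Six reacting atoms make up the ring in which the bonds change, and you can read them off the methoxy member: `CO/[CH:5]=[CH:1]/[CH:3]=[CH:2]/C.FC(F)C[CH:6]=[O:4]>>CO[C@@H:5]1[CH:1]=[CH:3][C@H:2](C)[O:4][C@@H:6]1CC(F)F`. Going round, you meet C5, C1, C3 and C2 of the diene, then O4 and C6 of the aldehyde. Two bonds form, C5-C6 and C2-O4. C6-O4 drops to a single bond, as do C5-C1 and C3-C2, and C1-C3 rises to a double bond.

Now, what is changed? Take the diene `C/[CH:2]=[CH:3]/[CH:1]=[CH:5]/OC` and put an acetoxy group on C5 where the methoxy group stands: `C/[CH:2]=[CH:3]/[CH:1]=[CH:5]/OC(C)=O`. The aldehyde stays, and the labels stay. Where does the new group sit? Directly on C5, an atom that gains a bond in this step. What does the swap do to the barrier? What happens at C5-C6, the bond at that carbon, and at C2-O4, the bond at the other end of the diene? And where does the step end?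

Start with the barrier. The setting, unless another is named: electronic energy, ωB97M-V/def2-TZVP//B3LYP-D3(BJ)/def2-SVP, the gas phase, with a barrier measured from the separated molecules. For this pair, from the methoxy member to the acetoxy member the barrier in electronic energy above the separated molecules at ωB97M-V/def2-TZVP//B3LYP-D3(BJ)/def2-SVP in the gas phase goes down by 2.3 kcal/mol, from 23.1 kcal/mol to 20.8 kcal/mol.

Now turn to the transition states. Ask about C5-C6 in each member, the bond at the carbon that carries the group, and then about C2-O4. To compare them you need a measure of bond change: the bond orders are of Wiberg's kind, in the IAO basis, at B3LYP-D3(BJ)/def2-SVP. Set the two members side by side and look at each bond's progress and at how evenly the two bonds move. The two members are about the same in the mean share of their change in bond order that the two forming bonds have made, the share of its change in bond order that C5-C6 has made, the share of its change in bond order that C2-O4 has made and the synchronicity, all at the transition state. Where on the path does the saddle point sit? The transition state is central in both members.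

Next, the other end of the path, the six-membered rings of `CO[C@@H]1C=C[C@H](C)O[C@@H]1CC(F)F` and `CC(=O)O[C@@H]1C=C[C@H](C)O[C@@H]1CC(F)F`. What energy separates these products from their starting molecules? In the calculation, the reaction energy in electronic energy between the separate, relaxed molecules of the two sides at ωB97M-V/def2-TZVP//B3LYP-D3(BJ)/def2-SVP in the gas phase for the methoxy member, -26.3 kcal/mol, is higher than that for the acetoxy member, -31.1 kcal/mol.

How much does the effect on the barrier hang on the method? A second pair of barriers comes from the method used for the geometries: the barrier in electronic energy above the separated molecules at B3LYP-D3(BJ)/def2-SVP in the gas phase for the acetoxy member, 14.6 kcal/mol, is lower than that for the methoxy member, 18.0 kcal/mol.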